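I begin with the ring partner as drawn, `O=c1o[cH:6][cH:8][cH:9][cH:7]1`. Its ring has six atoms. C6 sits next to the ring oxygen. C7 sits next to the carbonyl carbon. Both carry only hydrogen. Now the alkene partners: `Cc1ccc([CH:1]=[CH2:5])cc1` and `C[Si](C)(C)O[CH:1]=[CH2:5]`. C5 is a methylene end in both. C1 carries the one group that varies: a 4-methylphenyl group in one member, a trimethylsiloxy group in the other. I write out one reaction in full: `O=c1o[cH:6][cH:8][cH:9][cH:7]1.Cc1ccc([CH:1]=[CH2:5])cc1>>Cc1ccc([C@H:1]2[C@@H:7]3C(=O)O[C@@H:6]([CH:8]=[CH:9]3)[CH2:5]2)cc1`. The other member runs the same way, to `C[Si](C)(C)O[C@@H:1]1[CH2:5][C@@H:6]2[CH:8]=[CH:9][C@H:7]1C(=O)O2`. Two bonds form, C7-C1 and C6-C5. C1-C5 drops to a single bond. C7-C9 and C8-C6 drop to single bonds as well. C9-C8 rises to a double bond. The carbonyl group and the ring oxygen stay in place in the product. So the change sits directly on C1, an atom that gets a new bond.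

What would that group do? The forecaster reasoned that the ring was an electron-poor diene taking electron density from the alkene. The forecaster judged the trimethylsiloxy group a much stronger donor than the 4-methylphenyl group. The forecaster reasoned that the oxygen lone pair would conjugate directly into the alkene. That should raise the occupied frontier orbital of the alkene more than the aryl ring would. For such a diene this was expected to lower the barrier. The forecaster expected the trimethylsiloxy member to have the lower barrier, and it guessed a definite gap between the two.

What follows is electronic energy at ωB97M-V/def2-TZVP on geometries from B3LYP-D3(BJ)/def2-SVP in the gas phase wherever nothing else is named, with each barrier counted from the separated molecules. The direction of the effect: the blind forecast that the trimethylsiloxy member would have the lower barrier does not hold: the barrier in electronic energy above the separated molecules at ωB97M-V/def2-TZVP//B3LYP-D3(BJ)/def2-SVP in the gas phase for the 4-methylphenyl member, 18.0 kcal/mol, is lower than that for the trimethylsiloxy member, 19.4 kcal/mol. The blind forecast of 3.0 kcal/mol for the gap by which the trimethylsiloxy member would lie below the other, both barriers taken in electronic energy above the separated molecules at ωB97M-V/def2-TZVP//B3LYP-D3(BJ)/def2-SVP in the gas phase, came out 4.4 kcal/mol too large. I fix the difference once: the barrier in electronic energy above the separated molecules at ωB97M-V/def2-TZVP//B3LYP-D3(BJ)/def2-SVP in the gas phase of the trimethylsiloxy member lies 1.4 kcal/mol above that of the 4-methylphenyl member.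

Now each transition state, one bond at a time. The group stands on C1. The bond to ask about next is C7-C1. C7-C1 at the transition state of the trimethylsiloxy member, 2.60 Å, is longer than that bond at the transition state of the 4-methylphenyl member, 2.51 Å. The methylene end comes next, with C6-C5. C6-C5 at the transition state of the trimethylsiloxy member, 1.94 Å, is shorter than that bond at the transition state of the 4-methylphenyl member, 1.98 Å.

How far has each bond come? Bond orders are Wiberg bond orders in the IAO basis, at B3LYP-D3(BJ)/def2-SVP. At the transition state of the 4-methylphenyl member, C6-C5 is further along than C7-C1, and at the transition state of the trimethylsiloxy member, C6-C5 is further along than C7-C1. The two members are about the same in the share of its change in bond order that C7-C1 has made and the share of its change in bond order that C6-C5 has made, all at the transition state. The transition state is early in both members.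

Where does each step end? The reaction energy in electronic energy between the separate, relaxed molecules of the two sides at ωB97M-V/def2-TZVP//B3LYP-D3(BJ)/def2-SVP in the gas phase for the 4-methylphenyl member, -29.1 kcal/mol, and that for the trimethylsiloxy member, -29.5 kcal/mol, are about the same.

Does the C7-C1 distance at the transition state go along with the barrier in this pair?

In this pair the lower barrier in electronic energy above the separated molecules at ωB97M-V/def2-TZVP//B3LYP-D3(BJ)/def2-SVP in the gas phase goes with the shorter C7-C1 distance at the transition state.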